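The case pairs two small molecules. The nitrile `CC[C:8]#[N:2]` carries an ethyl group on its cyano carbon C8, and N2 is the terminal nitrogen. Its partner `[CH3:5][CH:3](N)[OH:6]` has one carbon, C3, that bears four different things: an amino group, the hydroxyl oxygen O6 with its hydrogen H6, the methyl carbon C5, and a hydrogen. The labelled reaction is `CC[C:8]#[N:2].N[CH:3]([OH:6])[CH3:5]>>N[CH:3]=[O:6].CC/[C:8](=[N:2]/[H])[CH3:5]`. Read off the drawing, the methyl group leaves C3 and ends on C8, and the hydroxyl hydrogen ends on N2. C5-C8 forms and H6-N2 forms, while C3-C5 breaks and O6-H6 breaks. What remains of the amino alcohol is `N[CH:3]=[O:6]`, in which C3-O6 rises to a double bond. In the other product, `[H]/[N:2]=[C:8](\[CH3:5])CC`, C8-N2 is drawn as a double bond. The reacting atoms N2, C8, C5, C3, O6 and H6 make up a ring of six atoms at the transition state.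

What would one expect from these structures alone? The forecaster reasoned that the two transfers are unequal partners. It thought that moving a hydrogen from oxygen to nitrogen would be cheap and could go a long way by itself. Migration of a saturated carbon was thought to be intrinsically difficult, since the methyl carbon would have to be partly bonded to two centres at once. The forecaster concluded that H6-N2 would change before C3-C5. The transition state was expected to be late, given over to the carbon-carbon rearrangement, and the path was expected to run in two stages across a single saddle. The forecaster judged that an alkyl transfer should carry a very high barrier.

Two conventions are needed to follow the path: bond orders are Wiberg bond orders in the IAO basis, and energies are given in electronic energy at B3LYP-D3(BJ)/def2-SVP in the gas phase, unless something else is named, and a barrier is counted from the complex of the two partners.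

The place to look near the reactant end is the hydroxyl hydrogen and the methyl carbon, each with its old and its new neighbour: 25% into the stretch of the path in which the bonds change, the electronic energy at B3LYP-D3(BJ)/def2-SVP in the gas phase stands at 46.3 kcal/mol above the complex of the two partners; C5-C8 is 2.49 Å long (bond order 0.05), H6-N2 is 1.62 Å long (0.15), C3-C5 is 1.95 Å long (0.78), O6-H6 is 0.98 Å long (0.72).

Where along this stretch is the saddle point? By the computed bond changes, the transition state lies at 54% of the stretch of the path in which the bonds change. On its position: the blind forecast that the transition state would be late does not hold: judged by how far the bond changes have come, the transition state is central. Among the four bonds at that geometry, C3-C5 is further along than H6-N2 at the transition state, and at the transition state, C5-C8, H6-N2 and O6-H6 are about equally far along. As for the sequence along the path as a whole, the blind forecast that H6-N2 would change before C3-C5 along the path has the numbers leaning against it: they put C3-C5 ahead, though not by enough on every measure for a firm call. The forecast that the path would run in two stages does not hold: the path has a single stage.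

How high is the top? The optimised saddle point corresponds to a barrier of 63.8 kcal/mol in electronic energy above the complex of the two partners at B3LYP-D3(BJ)/def2-SVP in the gas phase. Single-point energies on the same geometries yield a barrier of 73.4 kcal/mol in electronic energy above the complex of the two partners at ωB97M-V/def2-TZVP//B3LYP-D3(BJ)/def2-SVP in the gas phase. Concerning the height, the blind forecast of 52.0 kcal/mol for the barrier in electronic energy above the complex of the two partners at B3LYP-D3(BJ)/def2-SVP in the gas phase lies 11.8 kcal/mol under the calculated value.

What remains is the product end, where the same four distances can be inspected again, now with the methyl carbon beside C8 and the hydrogen beside N2: 96% into the stretch of the path in which the bonds change, the electronic energy at B3LYP-D3(BJ)/def2-SVP in the gas phase stands at 15.2 kcal/mol above the complex of the two partners; C5-C8 is 1.78 Å long (bond order 0.90), H6-N2 is 1.03 Å long (0.83), C3-C5 is 2.53 Å long (0.02), O6-H6 is 1.71 Å long (0.07).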